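`C1CC1/[CH:5]=[CH:4]/[CH:2]=[CH2:6].C[N:1]=[O:8]`

For the bonds to make and break, C5, C6, N1 and O8 are the labels to watch in `C1CC1/[CH:5]=[CH:4]/[CH:2]=[CH2:6].C[N:1]=[O:8]>>C[N:1]1[C@H:5](C2CC2)[CH:4]=[CH:2][CH2:6][O:8]1`. The step drawn here, read from left to right, is a hetero-Diels-Alder reaction of a diene with a heterodienophile. The diene is `[CH2:6]=[CH:2]/[CH:4]=[CH:5]/C1CC1`, a chain of four carbons, C5, C4, C2 and C6, with double bonds at C5-C4 and C2-C6 and a single bond at C4-C2. C5 carries a cyclopropyl group, and the C5-C4 double bond is drawn trans. C6 is a methylene end. The partner is nitrosomethane, `C[N:1]=[O:8]`, with a methyl group on N1 and a double bond from N1 to O8. On the product side stands one molecule, `C[N:1]1[O:8][CH2:6][CH:2]=[CH:4][C@H:5]1C1CC1`, and all the atoms of the two reactants are in it. Two bonds are new. C5-N1 forms, joining the diene carbon with the cyclopropyl group to nitrogen. C6-O8 forms, joining the methylene end to oxygen. No bond is lost outright; three double bonds give way. C5-C4 drops to a single bond, C2-C6 drops to a single bond, and N1-O8 drops to a single bond. C4-C2 rises to a double bond. The new ring has six atoms, N1, C5, C4, C2, C6 and O8, with nitrogen and oxygen as direct neighbours. C5 is a stereocentre in the product, drawn as one configuration. A reaction energy here is the product side's energy less the reactant side's, taken between the separate, relaxed molecules of the two sides; the level is B3LYP-D3(BJ)/def2-SVP in the gas phase, for geometries and harmonic frequencies too; in this class two molecules become one. A correction of +5.7 kcal/mol leads from this step's reaction energy of -31.7 kcal/mol in electronic energy to -26.0 kcal/mol with zero-point energy. Every vibration keeps some energy even at absolute zero, its zero-point energy; where two molecules join, part of their translation and rotation turns into new vibrations, which add to the product side's zero-point energy. Whatever the class, over 22,029 computed steps in which two molecules become one, the largest with 28 non-hydrogen atoms, the corrections centre on a median of +4.5 kcal/mol, with four in five between +3.4 kcal/mol and +5.6 kcal/mol; a step of an unknown class can go by this: add 4.5 kcal/mol to its electronic reaction energy, give or take 1.1 kcal/mol. That margin comes from the classes counted, most of them cycloadditions, and holds less often outside them. The 648 steps counted for this class have their median correction at +5.0 kcal/mol, and four in five of the corrections lie between +3.4 kcal/mol and +5.7 kcal/mol; this step's own correction lies at the upper end of that range. On a further step of the class the estimate of the reaction energy with zero-point energy is its electronic reaction energy plus 5.0 kcal/mol, give or take 1.6 kcal/mol (how far that range reaches from its median); the margins told here describe the correction's spread, not the reaction energy's accuracy. For this step the count of molecules alone leads to -27.2 kcal/mol, the calculation to -26.0 kcal/mol: a gap of 1.2 kcal/mol, outside the count's margin of 1.1 kcal/mol. Worked with the class's median, -31.7 kcal/mol plus 5.0 kcal/mol comes to -26.7 kcal/mol, 0.7 kcal/mol from the computed -26.0 kcal/mol, inside the class's margin of 1.6 kcal/mol; of the two the class's rule lands nearer.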